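The reactant side holds an aryl azide, whose chain of three nitrogen atoms hangs on a benzene ring opposite a trifluoromethyl group, and an alkene that carries a cyano group on one of its two carbon atoms.

`FC(F)(F)c1ccc([N:1]=[N+:2]=[N-:8])cc1.N#C[CH:9]=[CH2:3]>>N#C[C@@H:9]1[N:1](c2ccc(C(F)(F)F)cc2)[N:2]=[N:8][CH2:3]1`

In the drawing N1-C9 forms and N8-C3 forms, and a ring of five atoms closes. The reactant end of the path is one complex in which the two partners lie side by side.

Atom by atom, the IAO charge, at B3LYP-D3(BJ)/def2-SVP, in e at the reactant end of the path, then at the transition state, then at the product end: N1 -0.26, -0.17, -0.06; N2 0.33, 0.18, -0.01; N8 -0.16, -0.13, -0.16; C9 -0.17, -0.15, -0.07; C3 -0.24, -0.25, -0.17.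

N2 is the middle nitrogen of the azide chain, drawn with a formal positive charge between the nitrogen on the aryl ring and the terminal one; in the calculation, the largest shift toward negative charge among the labelled atoms on the way to the transition state is N2's: 0.15 e. Most of the shift in charge on the labelled atoms comes after the transition state. With the azide counted as one partner and the cyano-substituted alkene as the other, neither partner's net charge reaches 0.05 e at the transition state.

Again reactant end, transition state, product end of the path: the Wiberg orders (IAO basis, at B3LYP-D3(BJ)/def2-SVP) of the bonds that change: N1-C9 0.00, 0.30, 0.95; N8-C3 0.00, 0.46, 1.00; N1-N2 1.50, 1.40, 1.13; C9-C3 1.90, 1.44, 0.96; N8-N2 2.32, 2.06, 1.83.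

N8 is the terminal nitrogen of the azide and C3 the methylene end of the alkene, the carbon that bears two hydrogen atoms and stands away from the cyano group. In the mode that belongs to the single imaginary frequency of 403i cm-1 at the transition state, N8-C3 has the largest share of the stretching of the two forming bonds: 68%. Both nitrogen-nitrogen bonds of the azide end at N2, which stays inside the new ring as one end of the double bond drawn in the product. Reactant end of the path, transition state, product end: in that order, the sum of the Wiberg orders of the changing bonds that end at one atom: N2 (N1-N2 and N8-N2): 3.82, 3.46, 2.96, the transition state's neither the lowest nor the highest of the three by as much as 0.10.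

For the addition of the azide across the alkene carbons C9 and C3, the computed profile shows a barrier in electronic energy above the separated molecules at ωB97M-V/def2-TZVP//B3LYP-D3(BJ)/def2-SVP in the gas phase that comes to 19.4 kcal/mol.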